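I begin with the drawing: `C/[C:10](=[CH:2]/[CH-:5][N+:4](c1ccc([N+](=O)[O-])cc1)=[CH2:8])[CH3:6]>>C[C:10](/[CH:2]=[CH:5]\[N:4](c1ccc([N+](=O)[O-])cc1)[CH3:8])=[CH2:6]`

I read the left side. N4 carries a formal plus charge and the nitrophenyl ring, and it is double-bonded to the methylene end, C8. C5 is also bonded to N4, and it has the formal minus charge and one hydrogen. C5 is joined to C2, and C2 is double-bonded to C10. C10 bears two methyl groups. One of them is C6, and it holds H6, the hydrogen that moves.

As drawn, from left to right, this step is a [1,6] shift of hydrogen from a methyl group, cis to the dipole on the far carbon of the vinyl group, to the methylene end of a vinyl azomethine ylide, giving an N-methyl-1-aminodiene.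

So H6-C8 forms and H6-C6 breaks. C6-C10 rises to a double bond, and C2-C5 rises to a double bond. C10-C2 drops to a single bond, and N4-C8 drops to a single bond.

How high is the saddle point between these two ends? From which point do I count it? What does the number become at another level of theory? Where does the step end in energy?

I need a convention before any number, and I fix it now: unless something else is named, barriers are counted from the reactant at its lowest located minimum and given in electronic energy, in the gas phase, at ωB97M-V/def2-TZVP//B3LYP-D3(BJ)/def2-SVP. The climb to the saddle point comes out as a barrier that comes to 5.6 kcal/mol above the reactant at its lowest located minimum, in electronic energy at ωB97M-V/def2-TZVP//B3LYP-D3(BJ)/def2-SVP in the gas phase.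

Now the zero. I can also start from the minimum at the reactant end of the path, a starting point of its own. Here the calculation has a barrier that comes to 5.2 kcal/mol above the minimum at the reactant end of the path, in electronic energy at ωB97M-V/def2-TZVP//B3LYP-D3(BJ)/def2-SVP in the gas phase.

Next I keep the geometries and vary the level. On the geometries optimised at B3LYP-D3(BJ)/def2-SVP, the saddle point's and those of the minima on both sides, the barrier in electronic energy above the reactant at its lowest located minimum in the gas phase comes to 3.6 kcal/mol at B3LYP-D3(BJ)/def2-SVP, 5.2 kcal/mol at M06-2X/6-311+G(d,p), 6.0 kcal/mol at M06-2X/def2-TZVP, 3.8 kcal/mol at PBE0-D3(BJ)/def2-TZVP and 5.6 kcal/mol at ωB97M-V/def2-TZVP.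

I set three of these against the level of the geometries themselves. In electronic energy in the gas phase, the change from B3LYP-D3(BJ)/def2-SVP to M06-2X/6-311+G(d,p)//B3LYP-D3(BJ)/def2-SVP raises the barrier, counted from the reactant at its lowest located minimum, by 1.6 kcal/mol. Next, in electronic energy in the gas phase, the change from B3LYP-D3(BJ)/def2-SVP to M06-2X/def2-TZVP//B3LYP-D3(BJ)/def2-SVP raises the barrier, counted from the reactant at its lowest located minimum, by 2.4 kcal/mol. And for the last of the three, in electronic energy in the gas phase, the change from B3LYP-D3(BJ)/def2-SVP to PBE0-D3(BJ)/def2-TZVP//B3LYP-D3(BJ)/def2-SVP moves the barrier, counted from the reactant at its lowest located minimum, by 0.2 kcal/mol: the two values count as about the same.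

Last, I ask where the step leads. The step has a -33.7 kcal/mol reaction energy between the minima at the two ends of the path, in electronic energy at ωB97M-V/def2-TZVP//B3LYP-D3(BJ)/def2-SVP in the gas phase. The path shows a -29.5 kcal/mol reaction energy between the minima at the two ends of the path, in electronic energy at B3LYP-D3(BJ)/def2-SVP in the gas phase.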